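`C/[C:4](O)=[C:2](C)\[C:7](N)=[CH:8]/N`

C4-C7, C2-C8, C4-C2 and C7-C8 are the bonds to watch in this reaction: `C/[C:4](O)=[C:2](C)\[C:7](N)=[CH:8]/N>>C[C@@:4]1(O)[C@@:7]2(N)[C@@H:8](N)[C@:2]21C`. This step is classed by the bonds that change in it: two carbon-carbon bonds form and two carbon-carbon double bonds become single bonds; the other members are steps that start from one molecule, taken from a public data set and computed anew, that share this pattern. The class takes in which changing bonds share an atom and leaves out all else in a structure; in size the members go up to 9 non-hydrogen atoms. The starting molecule is an open-chain diene with the carbon backbone C4, C2, C7, C8: one double bond joins C4 and C2, another joins C7 and C8, and a single bond runs from C2 to C7. Every backbone carbon carries something. C4 holds a methyl group and a hydroxyl group, C2 a methyl group, C7 an amino group, and C8 an amino group and one hydrogen. The molecule is neutral and has no ring. The new bonds run across the chain, each from an end carbon to the inner carbon two atoms along: C4-C7 forms, and C2-C8 forms. C4-C2 drops to a single bond, and C7-C8 drops to a single bond. The product is a bicyclobutane, two three-membered rings that share the edge between C2 and C7. All four carbons now carry single bonds alone; C2 and C7 each bear three ring carbons beside their methyl and amino groups, and C4 and C8 each bear two ring carbons beside the groups they started with. Gas phase, electronic energies, barriers from the minimum at the reactant end of the path; the geometries come from B3LYP-D3(BJ)/def2-SVP. This step's barrier is 70.8 kcal/mol at M06-2X/def2-TZVP and 68.5 kcal/mol at ωB97M-V/def2-TZVP: it moves by -2.3 kcal/mol. Its class, 53 steps computed alike, has a median of -0.8 kcal/mol for that change, with eight of ten from -2.1 kcal/mol to +1.3 kcal/mol: this step lies under the lower end of that span. A median move of -0.8 kcal/mol is less than the scatter around it: the allowance counts for more than the median; take the barrier at M06-2X/def2-TZVP of a next step computed alike and add the median of its class; the barrier at ωB97M-V/def2-TZVP should lie within 2.1 kcal/mol of that: in the class itself that held for eight of ten or more of the steps. This step's own barriers, 70.8 kcal/mol at M06-2X/def2-TZVP and 68.5 kcal/mol at ωB97M-V/def2-TZVP, differ by 2.3 kcal/mol; the class's median added gives a sum of 70.0 kcal/mol, 1.5 kcal/mol away: within the allowance; that allowance is the span's longer side from the median: a step can lie beyond the end nearer the median and within the allowance. This step is one of the 53 steps counted.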